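The cyanomethyl member: `CC(=O)/[CH:8]=[N+:7](/C)[O-:3].N#CC[CH:6]=[CH2:2]>>CC(=O)[C@@H:8]1[N:7](C)[O:3][C@H:6](CC#N)[CH2:2]1`. The methoxy member: `CC(=O)/[CH:8]=[N+:7](/C)[O-:3].CO[CH:6]=[CH2:2]>>CO[C@@H:6]1[O:3][N:7](C)[C@H:8](C(C)=O)[CH2:2]1`. The pair shown is made of two reactions of a single class: each time, from left to right as drawn, a 1,3-dipolar cycloaddition of a nitrone to an alkene.

The nitrone on the left-hand side is the same molecule in both reactions: C8 is doubly bonded to N7 and carries an acetyl group, while N7 bears a methyl group and O3, with a formal positive charge on N7 and a formal negative charge on O3. Beside it stands an alkene whose double bond joins C6 to the terminal methylene carbon C2. The right-hand side of each reaction holds one molecule, a saturated five-membered ring of O3, N7, C8, C2 and C6. Its new bonds are C8-C2 and O3-C6. C8-N7 drops to a single bond, C2-C6 drops to a single bond, and the formal charges on N7 and O3 are gone. No link between two atoms is lost. The one group changed is the substituent on C6, an atom whose bonds change, and it stands there on both sides. In the cyanomethyl member a methylene carbon joins C6 and bears the cyano group; in the methoxy member an oxygen joins C6 and bears a methyl group.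

For both members the reaction energy is taken between the separate, relaxed molecules of the two sides, right-hand side less left-hand side; reaction energies are ranked with their signs, the more negative being the lower, and not ranked at 1.0 kcal/mol or less apart; reactants and products keep their gas-phase structures, and the solvent model is applied to these in a single-point calculation; the four reaction energies are electronic energies, computed at B3LYP-D3(BJ)/def2-SVP. Taken in the gas phase, the reaction energy is -30.8 kcal/mol in the cyanomethyl member's case and -31.6 kcal/mol in the methoxy member's: a difference of 0.8 kcal/mol, too close to call. The cyanomethyl member has a reaction energy of -28.8 kcal/mol in a conductor-like polarizable continuum model of toluene, the methoxy member one of -29.9 kcal/mol: a difference of 1.1 kcal/mol, and the methoxy member lies lower. The difference, the methoxy member's reaction energy less the cyanomethyl member's, is what a formal exchange would cost or give: the methoxy member's reaction forwards together with the cyanomethyl member's backwards. The step from the gas phase to the conductor-like model of toluene changes the reaction energy of the cyanomethyl member by +2.0 kcal/mol and that of the methoxy member by +1.7 kcal/mol; the difference between the two changes by 0.3 kcal/mol, from -0.8 kcal/mol to -1.1 kcal/mol. For 286 counted pairs from 353 reactions of the class, by size, reaction energies shift by 2.1 kcal/mol in the median and differences change by 0.4 kcal/mol; eight in ten differences change by no more than 0.7 kcal/mol; a lower member can be named in the gas phase in 195 pairs: in the conductor-like model of toluene the same member is lower in 176, the other in none, and the call is too close in 19; this pair is one of the pairs counted for the class. For one more pair from the class, no correction is applied: the difference in the gas phase is taken over in the conductor-like model of toluene, and eight times out of ten that misses by 0.7 kcal/mol or less; in 176 of the 195 ranked pairs the lower member stays the same; single reaction energies are shifted at least twice as much, 2.1 kcal/mol against 0.4 kcal/mol in the median; the 0.7 kcal/mol reflects how the differences scatter, not how accurate the continuum model is. In this pair the difference changes by 0.3 kcal/mol, within the rule's 0.7 kcal/mol; in the gas phase no lower member can be named, while in the conductor-like model of toluene the methoxy member lies lower.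

How often such an estimate holds was counted on some computed cases of the class; for further cases it may hold less often.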